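`O=[C:6]=[CH:5]Cl.FC[CH:2]=[O:3]`

When the group on C5 is swapped and everything else stays put, which quantity moves along with the barrier?

Start with what the four members share. Take the chloro member as the model: `O=[C:6]=[CH:5]Cl.FC[CH:2]=[O:3]>>O=[C:6]1[C@@H:5](Cl)[C@H:2](CF)[O:3]1`. Reading the labels, C5 carries the varied group and is double-bonded to C6, and C6 is also double-bonded to an oxygen. On the partner, `[O:3]=[CH:2]CF`, C2 is the aldehyde carbon and O3 its oxygen. Two bonds form, C5-C2 and C6-O3. C5-C6 drops to a single bond, and C2-O3 drops to a single bond. As drawn, no bond breaks outright: both of those stay in the product as single bonds. The drawn product `O=C1O[C@@H](CF)[C@@H]1Cl` has a four-membered ring, and one ring carbon holds a carbonyl oxygen.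

What differs? The group on C5, and nothing else. `O=[C:6]=[CH:5]Cl` bears chlorine, `C[CH:5]=[C:6]=O` a methyl group, `O=[C:6]=[CH:5]Br` bromine and `O=[C:6]=[CH:5]F` fluorine. The aldehyde partner is the same throughout, with its fluorine on the carbon next to C2. The varied group stands directly on a reacting atom, and C6 is the neighbour of that atom. In all four members, C5 also carries one hydrogen. As drawn, the members fall into two groups: the chloro, bromo and fluoro members attach a halogen to C5, and the methyl member attaches a carbon.

Now the climb itself. A convention for these notes: energies are given in electronic energy at ωB97M-V/def2-TZVP//B3LYP-D3(BJ)/def2-SVP in the gas phase, unless something else is named, and a barrier is counted from the separated molecules. How high is the barrier for each group on C5? The calculation places the four members, in rising order of the barrier in electronic energy above the separated molecules at ωB97M-V/def2-TZVP//B3LYP-D3(BJ)/def2-SVP in the gas phase: the fluoro member, 12.7 kcal/mol; the chloro member, 18.4 kcal/mol; the bromo member, 19.6 kcal/mol; the methyl member, 22.2 kcal/mol. Across the series that amounts to a range of 9.5 kcal/mol between the lowest and the highest value of the barrier in electronic energy above the separated molecules at ωB97M-V/def2-TZVP//B3LYP-D3(BJ)/def2-SVP in the gas phase in the series.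

Now the reaction energies. Each ring closure has its own value, in rising order of the reaction energy in electronic energy between the separate, relaxed molecules of the two sides at ωB97M-V/def2-TZVP//B3LYP-D3(BJ)/def2-SVP in the gas phase: the fluoro member, -46.8 kcal/mol; the chloro member, -39.9 kcal/mol; the bromo member, -38.4 kcal/mol; the methyl member, -36.8 kcal/mol. Does the reaction energy go along with the barrier here?

Among the four members, the reaction energy between the separate, relaxed molecules of the two sides rises with the barrier in electronic energy above the separated molecules at ωB97M-V/def2-TZVP//B3LYP-D3(BJ)/def2-SVP in the gas phase.

Next come the lengths of the two new bonds at the transition state. Take C5-C2 on its own, the bond that joins the two carbons. Across the optimised structures, in rising order of the length of C5-C2 at the transition state: the methyl member, 2.20 Å; the bromo member, 2.33 Å; the fluoro member, 2.38 Å, and the chloro member, 2.40 Å, about the same. Does the C5-C2 distance at the transition state go along with the barrier?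

Among the four members, in every pair that differs in both, the lower barrier in electronic energy above the separated molecules at ωB97M-V/def2-TZVP//B3LYP-D3(BJ)/def2-SVP in the gas phase goes with the longer C5-C2 distance at the transition state; in one further pair the barrier differs though that distance does not.

Now the other new bond, C6-O3, which joins a carbon of one reactant to the oxygen of the other. Across the same structures, in rising order of the length of C6-O3 at the transition state: the chloro member, 1.73 Å; the bromo member, 1.78 Å; the fluoro member, 1.85 Å; the methyl member, 1.90 Å. Does the C6-O3 distance at the transition state go along with the barrier?

Among the four members, in four of the six pairs that differ in both, the lower barrier in electronic energy above the separated molecules at ωB97M-V/def2-TZVP//B3LYP-D3(BJ)/def2-SVP in the gas phase goes with the shorter C6-O3 distance at the transition state, in the other two with the longer: the two do not go one way together.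

One term for the next step: by bond order is meant the Wiberg bond order in the IAO basis, at B3LYP-D3(BJ)/def2-SVP. How far has C5-C2 come at the transition state, counted as a share of the change in its bond order? Member by member, in rising order of the share of its change in bond order that C5-C2 has made at the transition state: the fluoro member, 25%, and the chloro member, 28%, and the bromo member, 29%, about the same; the methyl member, 35%. And C6-O3, by the same count? Here, in rising order of the share of its change in bond order that C6-O3 has made at the transition state: the fluoro member, 34%, and the methyl member, 34%, about the same; the bromo member, 40%, and the chloro member, 43%, about the same.

The methyl member gets a line of its own, as the one member with a carbon on C5. At the transition state of the methyl member, C5-C2 and C6-O3 are about equally far along. And where on the path does the transition state lie across the series? The transition state is early in all four members.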